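How far apart do the two barriers of this step lie, and what margin do I keep on a further step of its kind?

Let us begin with the drawing, `O[CH:8]=[O:2].C/[N:7]=[CH:5]\N>>C[N:7]1[C@@H:8](O)[O:2][C@@H:5]1N`: C8 bears a hydroxyl group and a hydrogen beside its double bond to O2, C5 bears an amino group and a hydrogen beside its double bond to N7, and N7 bears a methyl group. In this step a carbon-nitrogen bond forms, a carbon-oxygen bond forms, a carbon-nitrogen double bond becomes a single bond and a carbon-oxygen double bond becomes a single bond; the steps of its class, steps that start from two molecules, taken from a public data set and computed anew, all share this pattern of bonds between the same elements. The class takes in which changing bonds share an atom and leaves out all else in a structure; in size the members go up to 9 non-hydrogen atoms.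

The first molecule, `[O:2]=[CH:8]O`, is formic acid, and C8 with O2 is its carbonyl group. The second, `C/[N:7]=[CH:5]\N`, is an amidine, with both of its nitrogens on C5. The methyl-bearing nitrogen N7 joins the acid's carbon, and N7-C8 is a new bond. The carbonyl oxygen O2 joins the amidine's carbon, and C5-O2 is the second new bond. In the same step, C8-O2 drops to a single bond and C5-N7 drops to a single bond. At the saddle point the reacting atoms form a ring of four atoms. The product, `C[N:7]1[C@@H:5](N)[O:2][C@@H:8]1O`, holds a new ring closed by N7-C8 and C5-O2. In it, C8 bears two oxygens, one nitrogen and a hydrogen; C5 bears two nitrogens, one oxygen and a hydrogen; N7 bears three carbons; O2 links C5 and C8.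

Measured from the separated molecules, the two barriers share one level, B3LYP-D3(BJ)/def2-SVP in the gas phase, which also gave geometries and harmonic frequencies; in this class two molecules meet at the saddle point. The energy that vibrations keep at absolute zero, the zero-point energy, differs between starting point and saddle point: that difference is added to the electronic barrier. With zero-point energy the barrier of this step reads 35.5 kcal/mol, in electronic energy 33.2 kcal/mol: they differ by the correction, +2.3 kcal/mol. 46 steps of the class are counted: their median correction is +1.6 kcal/mol, and four of five run from +0.9 kcal/mol to +2.3 kcal/mol; this step's correction lies at the upper end of that range. The rule to carry over: electronic barrier plus 1.6 kcal/mol gives the barrier with zero-point energy, within 0.7 kcal/mol for at least four in five counted steps. The rule's answer for this step is 34.8 kcal/mol, the calculated barrier 35.5 kcal/mol; they part by 0.7 kcal/mol: inside the margin.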